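Look at what sits on and next to the reacting atoms in `O=[CH:2][CH2:7]O.C=[C:5]=[CH:6]C>>C=[C:5]([CH:6](C)[CH:2]=O)[CH2:7]O`: on one side a formyl group beside a hydroxymethyl group, on the other a methyl group on the end of two cumulated double bonds. Steps of two public data sets, computed anew, with the same pattern of forming, breaking and order-changing bonds between the same elements make up its class.

What is the aldehyde, `O=[CH:2][CH2:7]O`, made of? Two carbons joined by a single bond. C2 is the aldehyde carbon: it carries the doubly bonded oxygen and one hydrogen. C7 is a methylene carbon that carries the hydroxyl group.

And the partner, `C=[C:5]=[CH:6]C`? It is an allene, three carbons in a row joined by two double bonds. C5 is the central carbon and bears no hydrogen. C6 is one end, and it carries one hydrogen and the methyl group. The other end is an unlabelled methylene carbon, doubly bonded to C5 on both sides of the arrow.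

Which bonds change, then? C7-C2 breaks: that is the aldehyde's carbon-carbon single bond. C7-C5 forms, and C2-C6 forms. C6-C5 drops to a single bond. Does any hydrogen change its place? No: each one stays on the atom that bears it in the reactants.

What is new in the product, `C=[C:5]([CH2:7]O)[CH:6](C)[CH:2]=O`? C5 now bears the hydroxymethyl group through C7, and C6 now bears the formyl group through C2, beside its methyl group and its hydrogen.

Which atoms make up the ring at the saddle point? C2, C7, C5 and C6, a ring of four atoms.

Geometries from B3LYP-D3(BJ)/def2-SVP; on them electronic energies in the gas phase, barriers from the separated molecules. At M06-2X/def2-TZVP this step's barrier is 71.4 kcal/mol, at ωB97M-V/def2-TZVP 72.0 kcal/mol: a move by +0.6 kcal/mol. That move has a median of +0.1 kcal/mol in its class (189 steps computed alike) and runs from -1.0 kcal/mol to +1.5 kcal/mol in eight of ten: this step lies inside that span. The class's median move, +0.1 kcal/mol, is small: what counts on a next step of this class computed alike is the allowance: the barrier at M06-2X/def2-TZVP with the median added came within 1.4 kcal/mol of the barrier at ωB97M-V/def2-TZVP in eight of ten or more of these steps. For this step too the sum came within the allowance: 71.5 kcal/mol, 0.5 kcal/mol from its barrier at ωB97M-V/def2-TZVP; taken as it is, the barrier at M06-2X/def2-TZVP misses that at ωB97M-V/def2-TZVP by 0.6 kcal/mol; this step is itself among the 189 steps counted.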